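A: Take `CN(C)[c:10]1cc[c:9]([O:1][CH2:5][CH:8]=[CH2:4])[cH:3][cH:7]1>>CN(C)[C:10]1=[CH:7][C@@H:3]([CH2:4][CH:8]=[CH2:5])[C:9](=[O:1])C=C1`. On the left, C9 of a benzene ring carries O1, and O1 carries an allyl group through its methylene carbon C5; C8 is the middle carbon of that group and C4 its terminal methylene end.

B: What stands next to C9?

A: C3 is the ring carbon beside it and bears a hydrogen. C7 joins C3 to C10, and C10, opposite C9 across the ring, carries the dimethylamino group.

B: What has changed on the right?

A: The allyl group now hangs from C3, and it hangs by C4. C5 is now the terminal alkene carbon. C3 is a saturated ring carbon that keeps its hydrogen, it is a stereocentre as drawn, and C9 is a ketone carbon.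

B: Which bonds are made and lost outright?

A: One bond forms, C3-C4, and one breaks, O1-C5.

B: And within the allyl group and at the oxygen?

A: C5-C8 rises to a double bond and C8-C4 drops to a single bond, so the alkene now lies at the other end of the three allyl carbons. C9-O1 rises to a double bond, and C3-C9 drops to a single bond.

B: Does the change stop at C3?

A: It runs on along the ring. C3-C7 drops to a single bond and C7-C10 rises to a double bond, so it reaches the carbon with the dimethylamino group. The six-membered carbon ring stays closed and ceases to be a benzene ring.

B: What shape do the reacting atoms take at the saddle point?

A: In the calculation, six of the labelled atoms, C3, C4, C8, C5, O1 and C9, form a ring with a boat shape at the transition state, and C7-C10 lies outside that ring.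

B: How high is that saddle point?

A: Energies are electronic, at B3LYP-D3(BJ)/def2-SVP; the barrier is counted from the minimum at the reactant end of the path; each number in a solvent rests on single points at the gas-phase geometries and is set against the gas phase; 0.5 kcal/mol or less counts as about the same. The calculation gives this step a barrier of 35.8 kcal/mol in the gas phase.

B: For acetonitrile, the conductor-like model lowers the barrier by 2.4 kcal/mol; SMD lowers it by 1.6 kcal/mol.

A: For toluene, the conductor-like model lowers the barrier by 1.3 kcal/mol; SMD lowers it by 0.9 kcal/mol.

B: Of the two solvents in the conductor-like model, acetonitrile gives the lower barrier, by 1.1 kcal/mol.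

A: Charges are IAO charges.

B: The labelled atoms are the ring carbons C3, C7, C9 and C10, the oxygen O1 and the allyl carbons C4, C5 and C8; at them C3-C4 forms, O1-C5 breaks, C9-O1, C5-C8 and C7-C10 rise to double bonds, and C3-C9, C8-C4 and C3-C7 drop to single bonds.

A: The labelled atoms bear 0.32 e more charge, whatever its sign, at the transition state than at the reactant end of the path. Of every 100 steps computed alike whose labelled atoms bear over 0.10 e more charge, signs aside, at the transition state, acetonitrile in the conductor-like model lowers the barrier in 64, leaves it about the same in 20 and raises it in 16: this step is one of the 64 with the lower barrier; in SMD acetonitrile lowers this step's barrier. B3LYP-D3(BJ)/def2-SVP puts this step's gas-phase barrier too low: on the same geometries ωB97M-V/def2-TZVP gives 44.0 kcal/mol.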